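Start with the ring of atoms in which the bonds change. In the drawn reactant, `O=[S@@:8]1[CH2:9][CH:6]=[CH:5][C@@H:4](c2cccc(F)c2)[O:2]1`, it is a six-membered ring, and walking round it gives S8, C9, C6, C5, C4, O2 and back to S8. The whole change, with its labels, is `O=[S@@:8]1[CH2:9][CH:6]=[CH:5][C@@H:4](c2cccc(F)c2)[O:2]1>>O=[S:8]=[O:2].Fc1cccc(/[CH:4]=[CH:5]\[CH:6]=[CH2:9])c1`. The step drawn here, read from left to right, is a retro-hetero-Diels-Alder loss of sulfur dioxide from a sultine to a diene.

Here is how I read that scheme, atom by atom. S8 is bonded to C9 and O2 in the ring and also carries a second oxygen outside the ring, drawn with a double bond. S8 is drawn as a stereocentre. C9 is a methylene group: two hydrogens, plus its bonds to S8 and C6. C6 and C5 carry one hydrogen each and share the one double bond of the ring. C4 is the other stereocentre. It carries one hydrogen, O2 and the single substituent on the carbon skeleton, a phenyl ring with fluorine meta to the point where C4 is attached. O2 sits between C4 and S8.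

Two bonds break, C9-S8 and C4-O2. Nothing forms between atoms that were apart. S8 leaves with both of its oxygens as sulfur dioxide, `O=[S:8]=[O:2]`, and O2-S8 rises to a double bond in that molecule. The four carbons left behind make up the diene `[CH2:9]=[CH:6]/[CH:5]=[CH:4]\c1cccc(F)c1`, the chain C9, C6, C5, C4. In that chain C9-C6 rises to a double bond, C5-C4 rises to a double bond, and C6-C5 drops to a single bond. C9 is now a bare methylene end of the diene, and the fluorophenyl group stays on C4, drawn cis to C6 across C5-C4. Neither S8 nor C4 is a stereocentre in the products. One molecule goes in and two come out. At the saddle point the reacting atoms form a ring of six atoms, and the shape of that transition state is endo.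

At B3LYP-D3(BJ)/def2-SVP in the gas phase: electronic energies, counted from the minimum at the reactant end of the path; a bond's progress is the share made of its change in Wiberg bond order between the path's two ends. This step's barrier is 20.5 kcal/mol and its reaction energy +8.3 kcal/mol. The saddle point in numbers: C9-S8 2.23 Å (bond order 0.43) and C4-O2 2.01 Å (bond order 0.36). 56%: so far, on the mean, the two breaking bonds have come at the saddle point; over 276 steps of the class, computed alike, the median is 55%, and the middle eight tenths run from 53% to 57%: this step lies at the upper edge of that span, within a point of its end. Of these steps the half with a reaction energy of +7.3 kcal/mol or under has its saddle points at a median of 54%, the other half at 56%: in this class the bonds have come less far at the saddle points of the less uphill steps; this step is of the more uphill half. Beside two other classes computed alike, from the most downhill on, each with its median reaction energy and the median of how far the bonds have come at its saddle points: a Curtius rearrangement, 223 steps: -47.6 kcal/mol, 34%; a 1,3-dipolar cycloaddition of a diazo compound to a nitrile, 61 steps: -9.4 kcal/mol, 33%; this step's class, 276 steps: +7.3 kcal/mol, 55%. Within 2 points of the median of this step's class: there lie eight of ten or more of its steps, and so much a next step of the class has to allow for; less far the less uphill that next step is. At the more reliable ωB97M-V/def2-TZVP the median reaction energy for the Curtius rearrangement would be about -56 kcal/mol in place of -47.6 kcal/mol.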